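How high is the barrier of this step, `C[B:5](c1cccc(C#N)c1)[CH2:7][C:6]#[N:1]>>C[B:5](c1cccc(C#N)c1)[N:1]=[C:6]=[CH2:7]`, and how far does that number differ from one level of theory to the next?

Start with the bonds, and take your time over them. B5-N1 forms and B5-C7 breaks. Now look at what that leaves around the other atoms. On the left, C7 is a methylene carbon joined to B5 and C6, and C6-N1 is drawn as a triple bond. On the right, the chain runs from N1 through C6 to C7 with two double bonds in a row: C7-C6 rises to a double bond, and C6-N1 is drawn double. B5 keeps its methyl group and its benzene ring, and the ring keeps its own cyano group, which has no part in the drawn change. The step drawn here, read from left to right, is a 1,3 shift of boron from carbon to nitrogen in alpha-boryl nitriles.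

Three questions are open now. How high is the saddle point between these two structures? Does the product lie below the reactant or above it? And how far do those two numbers differ from level to level?

The third question needs a word on how the numbers are made. The saddle point and the minima on both sides were optimised at B3LYP-D3(BJ)/def2-SVP, the geometry's own level. Every other level here is a single point on those geometries. For the energies, the level is B3LYP-D3(BJ)/def2-SVP in the gas phase, the energies are given in electronic energy and a barrier is counted from the reactant at its lowest located minimum, unless something else is named.

Begin at the geometry's own level, where the calculation gives a barrier that comes to 26.4 kcal/mol in electronic energy above the reactant at its lowest located minimum at B3LYP-D3(BJ)/def2-SVP in the gas phase. And the two ends of the step? They are separated by a reaction energy that comes to -8.2 kcal/mol in electronic energy between the reactant and the product, each at its lowest located minimum at B3LYP-D3(BJ)/def2-SVP in the gas phase.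

Now keep the basis set and take B3LYP/def2-SVP. Its single points yield a barrier that comes to 27.5 kcal/mol in electronic energy above the reactant at its lowest located minimum at B3LYP/def2-SVP//B3LYP-D3(BJ)/def2-SVP in the gas phase. The step then has a reaction energy that comes to -9.6 kcal/mol in electronic energy between the reactant and the product, each at its lowest located minimum at B3LYP/def2-SVP//B3LYP-D3(BJ)/def2-SVP in the gas phase.

The next level differs in both parts of its name, and here the saddle point stands at a barrier that comes to 23.5 kcal/mol in electronic energy above the reactant at its lowest located minimum at M06-2X/6-31G(d)//B3LYP-D3(BJ)/def2-SVP in the gas phase. From B3LYP-D3(BJ)/def2-SVP to M06-2X/6-31G(d)//B3LYP-D3(BJ)/def2-SVP the barrier, counted from the reactant at its lowest located minimum, falls by 2.9 kcal/mol; both barriers are in electronic energy in the gas phase. The two ends are separated by a reaction energy that comes to -2.1 kcal/mol in electronic energy between the reactant and the product, each at its lowest located minimum at M06-2X/6-31G(d)//B3LYP-D3(BJ)/def2-SVP in the gas phase.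

Another name and another basis set come with PBE0-D3(BJ)/def2-TZVP. The single points there yield a barrier that comes to 23.9 kcal/mol in electronic energy above the reactant at its lowest located minimum at PBE0-D3(BJ)/def2-TZVP//B3LYP-D3(BJ)/def2-SVP in the gas phase. From B3LYP-D3(BJ)/def2-SVP to PBE0-D3(BJ)/def2-TZVP//B3LYP-D3(BJ)/def2-SVP the barrier, counted from the reactant at its lowest located minimum, falls by 2.5 kcal/mol; both barriers are in electronic energy in the gas phase. For the two ends, the calculation has a reaction energy that comes to -5.1 kcal/mol in electronic energy between the reactant and the product, each at its lowest located minimum at PBE0-D3(BJ)/def2-TZVP//B3LYP-D3(BJ)/def2-SVP in the gas phase.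

One level remains, with the basis set of the level just before it, and its single points yield a barrier that comes to 27.5 kcal/mol in electronic energy above the reactant at its lowest located minimum at ωB97X-D/def2-TZVP//B3LYP-D3(BJ)/def2-SVP in the gas phase. The step ends with a reaction energy that comes to -2.1 kcal/mol in electronic energy between the reactant and the product, each at its lowest located minimum at ωB97X-D/def2-TZVP//B3LYP-D3(BJ)/def2-SVP in the gas phase.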